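What sits at the reacting atoms in this step, and which bonds change between them?

Start with the groups on the reacting atoms, as drawn: `O=C1CCC[CH2:7][C@H:3]1[O:5][CH:8]=[O:4]>>[OH:4][CH:8]=[O:5].O=C1CCC[CH:7]=[CH:3]1`. As drawn, from left to right, this step is an ester pyrolysis (syn elimination of an acid from a carboxylic or carbonic ester).

The reactant, `[O:4]=[CH:8][O:5][C@@H:3]1[CH2:7]CCCC1=O`, is a cyclohexanone whose C3 carries O5, the ring-side oxygen of a formate ester group. C3 also bears one hydrogen and stands directly beside the ketone carbon. On its other side lies C7, a ring methylene, and H7 is one of its two hydrogens. The formyl carbon C8 joins O5 by a single bond and O4 by a double bond, and it carries a hydrogen of its own.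

The product side holds two separate molecules: formic acid, `O=CO`, and cyclohexenone, `O=C1C=CCCC1`.

H7 passes from C7 to O4: H7-O4 forms and H7-C7 breaks. C3-O5 breaks as well. C7-C3 rises to a double bond, and in the product this bond stands next to the ketone carbon. O5-C8 rises to a double bond, and C8-O4 drops to a single bond. O4 is the hydroxyl oxygen of the acid. At the transition state the reacting atoms H7, O4, C8, O5, C3 and C7 form a ring of six atoms.

The comparison is of electronic energies in the gas phase; by reaction energy is meant the difference between the separate, relaxed molecules of the two sides; the geometries come from B3LYP-D3(BJ)/def2-SVP and stay the same at both levels. From B3LYP/def2-SVP to B3LYP-D3(BJ)/def2-SVP this step's reaction energy goes from 11.0 kcal/mol to 15.4 kcal/mol: the reaction energy shifts by +4.4 kcal/mol. In this class, with 220 steps counted, the shift has a median of +4.8 kcal/mol, eight of ten from +3.9 kcal/mol to +6.5 kcal/mol; this step, one of those counted, lies inside that span. As to a further step of the class, the estimate of the reaction energy at B3LYP-D3(BJ)/def2-SVP is the value at B3LYP/def2-SVP plus 4.8 kcal/mol; the margin is 1.7 kcal/mol, that span's farthest reach from its median; that margin is on the change of level alone. On this step: 11.0 kcal/mol plus 4.8 kcal/mol gives 15.8 kcal/mol, against 15.4 kcal/mol at B3LYP-D3(BJ)/def2-SVP, 0.4 kcal/mol away, inside the margin.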